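`C[C:8](=[CH2:4])[CH-:5][N+:2]#[C:3]c1c(F)c(F)c(F)c(F)c1F`

The bonds to make and break, C3-C4 among them, read straight off the labelled drawing: `C[C:8](=[CH2:4])[CH-:5][N+:2]#[C:3]c1c(F)c(F)c(F)c(F)c1F>>C[C:8]1=[CH:5][N:2]=[C:3](c2c(F)c(F)c(F)c(F)c2F)[CH2:4]1`. As drawn, from left to right, this step is a 1,5-electrocyclisation of a C-vinyl nitrile ylide.

C3-C4 is the one new bond, a single bond, and it closes the ring. No pair of atoms bonded in the reactant comes apart in the product, so the list of breaks is empty. The rest of the job is a reshuffling of drawn bond orders. C8-C4 is the double bond of the vinyl group in the reactant, and it drops to a single bond. C5-C8 is a single bond in the reactant, and it rises to a double bond. The link from the nitrogen to the carbon carrying the aryl group is drawn as a triple bond on the left and as a double bond on the right.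

The reactant is an open chain with two formal charges on it, plus on N2 and minus on C5. The product carries no formal charge: it is a neutral five-membered ring with one nitrogen in it.

Now for what sits on the reacting atoms. C3 carries the pentafluorophenyl group, with a fluorine on each of the five free positions of that aryl ring, and it has no hydrogen. C4 is the methylene end of the vinyl group, with two hydrogens on it. C8 carries the methyl group. C5 carries one hydrogen. N2 has no hydrogen and no group of its own, only its two carbon neighbours.

The two levels differ in how the energy is computed, not in the structures: the geometries are those of B3LYP-D3(BJ)/def2-SVP; reaction energies are differences between the reactant and the product, each at its lowest located minimum; the comparison is of electronic energies in the gas phase. The reaction energy of this step is -40.4 kcal/mol at B3LYP-D3(BJ)/def2-SVP, -48.2 kcal/mol at ωB97M-V/def2-TZVP; the shift is -7.8 kcal/mol. For this class (145 counted steps), the median shift is -8.9 kcal/mol, with eight of ten between -9.8 kcal/mol and -7.4 kcal/mol; among those counted, this step lies inside that span. On a further step of the class, its reaction energy at B3LYP-D3(BJ)/def2-SVP less 8.9 kcal/mol stands for the one at ωB97M-V/def2-TZVP; 1.5 kcal/mol is the margin, as far as that span reaches from the median; that margin is on the change of level alone. Applied to this step, the rule turns -40.4 kcal/mol into -49.3 kcal/mol (less 8.9 kcal/mol); at ωB97M-V/def2-TZVP the calculation gives -48.2 kcal/mol; the difference, 1.1 kcal/mol, is inside the margin; the rule aside, 7.8 kcal/mol separates the value at B3LYP-D3(BJ)/def2-SVP from the value at ωB97M-V/def2-TZVP.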